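`[CH:7]#[N+:6][CH2-:1].N#CC[CH:9]=[CH2:4]>>N#CC[C@@H:9]1[CH2:1][N:6]=[CH:7][CH2:4]1`

`[CH:7]#[N+:6][CH2-:1].c1ccc(C[CH:9]=[CH2:4])cc1>>c1ccc(C[C@@H:9]2[CH2:1][N:6]=[CH:7][CH2:4]2)cc1`

Each of the two reactions drawn here, read from left to right, is a 1,3-dipolar cycloaddition of a nitrile ylide to an alkene.

The single change between the two structures is the group on C9 of the alkene: a cyanomethyl group in the cyanomethyl member, a benzyl group in the benzyl member. The nitrile ylide is the same molecule in both members: a terminal carbon C7 bearing one hydrogen, triply bonded to the positively charged nitrogen N6, which is joined to C1, a methylene carbon with a formal negative charge. Each alkene has a double bond between C9, which bears one hydrogen and the varied group, and the terminal methylene carbon C4. In both members two bonds form: C7-C4 and C1-C9. The C4-C9 double bond drops to a single bond, and the triple bond at N6 appears as a double bond to C7. The varied group sits directly on C9, an atom that gains a bond, and is attached through its own methylene carbon; the cyano group of the one member and the phenyl ring of the other stand beyond that carbon. Each product is a ring of five atoms, C9, C1, N6, C7 and C4, a cyclic imine that carries the varied group on C9.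

Either member's barrier starts from the separated molecules; no lower barrier is named where the two lie within 1.0 kcal/mol; every barrier below is an electronic energy in the gas phase; one set of geometries, from B3LYP-D3(BJ)/def2-SVP, serves both levels.

The barriers at B3LYP-D3(BJ)/def2-SVP are 3.2 kcal/mol for the cyanomethyl member and 5.8 kcal/mol for the benzyl member; between the two lies a gap of 2.6 kcal/mol, the cyanomethyl member being the lower.

For the cyanomethyl member the barrier at B3LYP-D3(BJ)/def2-TZVP is 4.8 kcal/mol, for the benzyl member it is 7.5 kcal/mol; the gap is 2.7 kcal/mol, and the lower barrier is the cyanomethyl member's.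

Going from B3LYP-D3(BJ)/def2-SVP to B3LYP-D3(BJ)/def2-TZVP, the barrier of the cyanomethyl member moves by +1.6 kcal/mol, that of the benzyl member by +1.7 kcal/mol; taken as the benzyl member's barrier less the cyanomethyl member's, the gap is +2.6 kcal/mol at B3LYP-D3(BJ)/def2-SVP and +2.7 kcal/mol at B3LYP-D3(BJ)/def2-TZVP, a move of 0.1 kcal/mol.

With 84 pairs of 96 reactions of this class counted, the median size of a barrier's move is 1.8 kcal/mol, that of a gap's move 0.2 kcal/mol; 0.6 kcal/mol or less is the move of eight gaps in ten; of the 57 pairs whose gap is called at B3LYP-D3(BJ)/def2-SVP, the order at B3LYP-D3(BJ)/def2-TZVP is the same in 55, the reverse in none and too close to call in 2; the class's count takes in this pair too.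

If a further pair of this class is in question, the estimate of the gap at B3LYP-D3(BJ)/def2-TZVP is the gap at B3LYP-D3(BJ)/def2-SVP, to within 0.6 kcal/mol in eight cases of ten; the barriers themselves move at least twice as far: 1.8 kcal/mol in the median against 0.2 kcal/mol; how true either level is lies outside these numbers.

This pair's gap moves by 0.1 kcal/mol, within the allowance of 0.6 kcal/mol; and the order stands: the lower barrier is the cyanomethyl member's at B3LYP-D3(BJ)/def2-SVP and at B3LYP-D3(BJ)/def2-TZVP.

How often such an estimate holds was counted on some computed cases of the class; for further cases it may hold less often.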